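The isobutyl member: `CC(C)C/[C:3](=[CH:7]/[CH:6]=[N:4]/C)[CH3:2]>>CC(C)C[C:3](/[CH:7]=[CH:6]\[NH:4]C)=[CH2:2]`. The nitro member: `C/[N:4]=[CH:6]/[CH:7]=[C:3](/[N+](=O)[O-])[CH3:2]>>C[NH:4]/[CH:6]=[CH:7]\[C:3]([N+](=O)[O-])=[CH2:2]`. One class holds both reactions shown: taken from left to right as drawn, either one is a [1,5] sigmatropic shift of hydrogen from a methyl group, cis to the imine carbon and facing the lone pair of nitrogen, to the nitrogen of a 1-azadiene, giving a dienamine.

Both members are built on one chain of five atoms, C2, C3, C7, C6 and N4, with a methyl group on N4 on either side of the arrow. The left-hand side of each reaction is the azadiene, with C2 as a methyl group on C3. The right-hand side is the dienamine, with C2 as a methylene end on C3. For both members the change in bonds is the same. The right-hand side has the new H2-N4 bond, and H2-C2 is gone. C2-C3 rises to a double bond, and C7-C6 rises to a double bond. C3-C7 drops to a single bond, and C6-N4 drops to a single bond.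

One group is changed: the isobutyl member has an isobutyl group on C3, and the nitro member has a nitro group there. On each side the group sits on C3, an atom whose own bonds change. C2, which holds H2 on the left-hand side, is next to that atom. N4, which holds the former H2 on the right-hand side, lies further off, three bonds along the chain from C3.

The structures of reactants and products were optimised once, at B3LYP-D3(BJ)/def2-SVP, and their harmonic frequencies come from that level too; a difference of 1.0 kcal/mol or less is too close to call; above that, the lower reaction energy is the more negative or less positive one; for both members the reaction energy is taken between the reactant and the product, each at its lowest located minimum, right-hand side less left-hand side; the four reaction energies are computed at B3LYP-D3(BJ)/def2-SVP for the gas phase; the zero-point-corrected energy of a molecule is its electronic energy together with what its harmonic vibrations hold at absolute zero.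

For the reaction energy in electronic energy the calculation returns 4.6 kcal/mol for the isobutyl member and 2.7 kcal/mol for the nitro member; the two differ by 1.9 kcal/mol, with the nitro member the lower.

In the zero-point-corrected energy the reaction energy of the isobutyl member is 5.6 kcal/mol and that of the nitro member 3.6 kcal/mol; the two differ by 2.0 kcal/mol, with the nitro member the lower.

Subtracting the isobutyl member's reaction energy from the nitro member's gives the energy of a formal exchange: the nitro member's reaction forwards, the isobutyl member's backwards.

Between electronic energy and the zero-point-corrected energy the shifts in reaction energy are +1.0 kcal/mol for the isobutyl member, +0.9 kcal/mol for the nitro member; that takes the difference from -1.9 kcal/mol to -2.0 kcal/mol: a change of 0.1 kcal/mol.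

For this class the count runs over 146 pairs, which draw on 120 reactions: 0.1 kcal/mol is the median size of a difference's change, 0.9 kcal/mol that of a reaction energy's shift; in eight pairs out of ten the change is 0.3 kcal/mol or less; for the 95 pairs that can be ranked in electronic energy, the ranking in the zero-point-corrected energy is the same in 88, reversed in none and too close to call in 7; this pair was itself counted for the class.

On a further pair from this class, the difference in electronic energy serves as the estimate in the zero-point-corrected energy, to within 0.3 kcal/mol eight times out of ten; the lower member stays the lower in 88 of 95 pairs that can be ranked; one reaction energy alone shifts by 0.9 kcal/mol in the median, at least double the 0.1 kcal/mol of a difference; the counts compare one setting with the other and give no verdict on the harmonic treatment.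

The rule, applied to this pair, misses by 0.1 kcal/mol, within the 0.3 kcal/mol allowed; the ranking is the same both times: the nitro member lies lower in electronic energy and in the zero-point-corrected energy.

How often such an estimate holds was counted on some computed cases of the class; for further cases it may hold less often.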